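Which groups sit on or next to the reacting atoms? The step as drawn is `CC(=O)[CH:7]=[N+:1]=[N-:2].CS[C:6](C)=[CH2:9]>>CS[C@@:6]1(C)[N:2]=[N:1][C@@H:7](C(C)=O)[CH2:9]1`. In the diazo compound `CC(=O)[CH:7]=[N+:1]=[N-:2]`, the carbon C7 carries one hydrogen and an acetyl group, whose carbonyl carbon is bonded directly to C7. C7 is double-bonded to N1, N1 carries the formal plus charge, and the terminal N2 carries the formal minus charge. In the alkene `[CH2:9]=[C:6](C)SC`, the carbon C6 carries a methyl group and a methylthio group, whose sulfur is bonded directly to C6, while C9 is a methylene end with two hydrogens. The step drawn here, read from left to right, is a 1,3-dipolar cycloaddition of a diazo compound to an alkene.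

Which atoms of the two molecules meet? The connectivity of the product `CS[C@:6]1(C)[CH2:9][C@H:7](C(C)=O)[N:1]=[N:2]1` settles this. C7 is bonded to C9 there, and N2 is bonded to C6. Two bonds form: C7-C9 and N2-C6. The carbon end of the diazo unit meets the methylene end of the alkene, and the terminal nitrogen meets the carbon that holds the methyl and methylthio groups.

What becomes of the bonds already present? C7-N1 drops to a single bond. C9-C6 drops to a single bond. N1 and N2 are drawn with a double bond between them on both sides of the arrow. No pair of atoms bonded in the reactants comes apart, and the formal charges on N1 and N2 are gone from the product as drawn.

What shape does the product have? Walking round from C6 leads through N2, N1, C7 and C9 and back to C6, which makes a five-membered ring. Its two nitrogens are neighbours, and the ring holds no other double bond. C9 is a ring methylene, bonded to both C6 and C7.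

What does each ring carbon bear in the product? C6 holds the methyl group, the methylthio group, N2 and C9, and it has no hydrogen. C7 holds its hydrogen, the acetyl group, N1 and C9. Both are stereocentres as drawn. The acetyl and methylthio groups stay intact from left to right, and the reacting atoms are C6, C7, C9, N1 and N2.

Counted from the complex of the two partners, the energies are electronic, at B3LYP-D3(BJ)/def2-SVP in the gas phase; how far a bond has come is measured by the share made of its change in Wiberg bond order from end to end of the path. The barrier comes to 21.0 kcal/mol, the reaction energy to -20.7 kcal/mol. The saddle point has C7-C9 at 2.19 Å (bond order 0.38) and N2-C6 at 2.26 Å (bond order 0.30).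

On the mean the two forming bonds have come 35% of their way at the saddle point; the 657 steps of its class computed alike show a median of 34%, eight of ten between 27% and 39%: this step lies inside that span. Up to a reaction energy of -23.3 kcal/mol, their median, these steps make up the more downhill half, with saddle points at a median of 32%; the other half at 37%: in this class the bonds have come less far at the saddle points of the more downhill steps; this step is of the less downhill half. Three classes, computed alike and ordered by their median reaction energies, each with that median and, behind it, the median of how far the bonds have come at its saddle points: a Diels-Alder reaction with an alkyne as the dienophile, 78 steps: -54.9 kcal/mol, 29%; this step's class, 657 steps: -23.3 kcal/mol, 34%; a retro-Diels-Alder loss of an alkyne from a 7-oxanorbornadiene to a furan, 90 steps: +11.2 kcal/mol, 60%. Eight of ten or more of the steps of this step's class keep within 7 points of its median; allow for as much on a next step of the class; less far the more downhill that next step is. For steps of this kind the more reliable ωB97M-V/def2-TZVP puts the reaction energy about 8 kcal/mol lower than B3LYP-D3(BJ)/def2-SVP does, which would make it about -29 kcal/mol for this step. At ωB97M-V/def2-TZVP the median reaction energy for this step's class would be about -31 kcal/mol in place of -23.3 kcal/mol.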